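The bond that has to form in `COc1cccc([C:1]#[N+:4][CH-:2][C:8](OC)=[O:6])c1>>COc1cccc(-[c:1]2[o:6][c:8](OC)[cH:2][n:4]2)c1` is C1-O6, while C1-N4 and C8-O6 stay in place and are reduced in order. The step drawn here, read from left to right, is a ring closure of a C-acyl nitrile ylide to an oxazole. In the reactant, C1 is joined by a triple bond to N4 and on its other side to a benzene ring, which carries a methoxy group in the meta position. N4 bears a formal positive charge and is joined by a single bond to C2. C2 carries one hydrogen and a formal negative charge, and a single bond joins it to C8. C8 is the carbonyl carbon of a methyl ester group: O6 is its double-bonded oxygen, and the methoxy oxygen is its other partner. C1 and O6 stand at the two ends of the chain that runs through N4, C2 and C8. In the step, C1-O6 forms, C8-O6 drops to a single bond and C2-C8 rises to a double bond. C1-N4, triple in the reactant, is a double bond in the alternating drawing of the product. The product is neutral, with a new five-membered ring that holds one oxygen and one nitrogen; C1 now bears the benzene ring between O6 and N4, and C8 bears the methoxy group beside the ring oxygen. On geometries from B3LYP-D3(BJ)/def2-SVP throughout: electronic energies in the gas phase, with barriers from the reactant at its lowest located minimum. This step's barrier is 6.6 kcal/mol at B3LYP-D3(BJ)/def2-SVP and 7.1 kcal/mol at B3LYP-D3(BJ)/def2-TZVP: it moves by +0.5 kcal/mol. Computed alike, 53 steps of its class show a median move of +0.3 kcal/mol; eight of ten of those steps lie between -0.2 kcal/mol and +0.7 kcal/mol: this step lies inside that span. In the median the class hardly moves, by +0.3 kcal/mol: what matters is the allowance; on a next step computed alike the B3LYP-D3(BJ)/def2-SVP barrier and the class's median together estimate the barrier that B3LYP-D3(BJ)/def2-TZVP would give, allowance 0.5 kcal/mol: eight of ten or more of the steps counted came within the allowance. The bare distance between this step's two barriers is 0.5 kcal/mol; the sum with the median, 6.9 kcal/mol, is 0.2 kcal/mol off, within the allowance. This step is itself among the 53 steps counted.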